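A: Look at the step as drawn, `C[C@H]1[C@H](CO)[C@@:5]2(C)[N:2]=[N:8][C@@H:7]1[N:4]=[N:9]2>>C[C@H]1[C@H](CO)[C:5](C)=[N:2][N:8]=[CH:7]1.[N:4]#[N:9]`. C5 carries a methyl group, and C7 carries a hydrogen. The ring carbon next to C5 bears a hydroxymethyl group, and the ring carbon next to C7 bears a methyl group. Those two ring carbons are bonded to each other.

B: What else links C5 and C7, besides that carbon bridge?

A: Two nitrogen bridges. In one, N2 and N8 are joined by a double bond; in the other, N9 and N4 are joined by a double bond. C5 holds N2 and N9, and C7 holds N8 and N4. Any two of the three bridges make a six-membered ring.

B: Which bonds have to change to reach the right-hand side?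

A: C5-N9 breaks and N4-C7 breaks, N4-N9 rises to a triple bond, and the atoms N9 and N4 leave as dinitrogen. In the ring that stays, N8-N2 drops to a single bond, C5-N2 rises to a double bond and C7-N8 rises to a double bond.

A: As drawn, from left to right, this step is a retro-Diels-Alder loss of dinitrogen from the bicyclic adduct of an azine and an alkene.

B: Where does the geometry come from?

A: The saddle point and the minima on both sides were optimised at B3LYP-D3(BJ)/def2-SVP. Every other level here is a single point on those geometries. Energies are given in electronic energy at B3LYP-D3(BJ)/def2-SVP in the gas phase, unless something else is named, and a barrier is counted from the reactant at its lowest located minimum.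

B: What does going to each single-point level do to the barrier?

A: Going from B3LYP-D3(BJ)/def2-SVP to M06-2X/6-31G(d)//B3LYP-D3(BJ)/def2-SVP, in electronic energy in the gas phase, raises the barrier, counted from the reactant at its lowest located minimum, by 2.0 kcal/mol.

B: And the same functional with the other basis set?

A: Going from B3LYP-D3(BJ)/def2-SVP to M06-2X/6-311+G(d,p)//B3LYP-D3(BJ)/def2-SVP, in electronic energy in the gas phase, moves the barrier, counted from the reactant at its lowest located minimum, by 0.7 kcal/mol, which counts as about the same.

B: Now a different functional.

A: Going from B3LYP-D3(BJ)/def2-SVP to PBE0-D3(BJ)/def2-TZVP//B3LYP-D3(BJ)/def2-SVP, in electronic energy in the gas phase, raises the barrier, counted from the reactant at its lowest located minimum, by 1.7 kcal/mol.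

B: And the last single-point level?

A: Going from B3LYP-D3(BJ)/def2-SVP to ωB97X-D/def2-TZVP//B3LYP-D3(BJ)/def2-SVP, in electronic energy in the gas phase, raises the barrier, counted from the reactant at its lowest located minimum, by 2.0 kcal/mol.

B: How high are the barriers themselves, in that same order?

A: The step starts from a 13.0 kcal/mol barrier in electronic energy above the reactant at its lowest located minimum at B3LYP-D3(BJ)/def2-SVP in the gas phase. Next in line stands a 15.0 kcal/mol barrier in electronic energy above the reactant at its lowest located minimum at M06-2X/6-31G(d)//B3LYP-D3(BJ)/def2-SVP in the gas phase. Then comes a 13.8 kcal/mol barrier in electronic energy above the reactant at its lowest located minimum at M06-2X/6-311+G(d,p)//B3LYP-D3(BJ)/def2-SVP in the gas phase. The remaining two entries are a 14.8 kcal/mol barrier in electronic energy above the reactant at its lowest located minimum at PBE0-D3(BJ)/def2-TZVP//B3LYP-D3(BJ)/def2-SVP in the gas phase and a 15.0 kcal/mol barrier in electronic energy above the reactant at its lowest located minimum at ωB97X-D/def2-TZVP//B3LYP-D3(BJ)/def2-SVP in the gas phase.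

B: Now the reaction energies, for the ring `CC1=NN=C[C@@H](C)[C@@H]1CO` and dinitrogen on the right-hand side.

A: The calculation arrives at a reaction energy in electronic energy between the separate, relaxed molecules of the two sides at B3LYP-D3(BJ)/def2-SVP in the gas phase that comes to -29.6 kcal/mol. Next in line stands a reaction energy in electronic energy between the separate, relaxed molecules of the two sides at M06-2X/6-31G(d)//B3LYP-D3(BJ)/def2-SVP in the gas phase that comes to -29.7 kcal/mol. Then comes a reaction energy in electronic energy between the separate, relaxed molecules of the two sides at M06-2X/6-311+G(d,p)//B3LYP-D3(BJ)/def2-SVP in the gas phase that comes to -34.2 kcal/mol. The remaining two entries are a reaction energy in electronic energy between the separate, relaxed molecules of the two sides at PBE0-D3(BJ)/def2-TZVP//B3LYP-D3(BJ)/def2-SVP in the gas phase that comes to -25.7 kcal/mol and a reaction energy in electronic energy between the separate, relaxed molecules of the two sides at ωB97X-D/def2-TZVP//B3LYP-D3(BJ)/def2-SVP in the gas phase that comes to -34.4 kcal/mol.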